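Three groups sit on the reacting atoms of the reaction as drawn, `O=C[C:4]#[N+:1][S-:6].CC[C:5]#[C:9]C(=O)OC>>CC[c:5]1[c:4](C=O)[n:1][s:6][c:9]1C(=O)OC`: a formyl group on C4, an ethyl group on C5 and a methyl ester group on C9. As drawn, from left to right, this step is a 1,3-dipolar cycloaddition of a nitrile sulfide to an alkyne. The left side holds two molecules. One, `O=C[C:4]#[N+:1][S-:6]`, is an open chain in which C4 is triple-bonded to N1 and N1 is singly bonded to S6, with a formal positive charge on N1 and a formal negative charge on S6. The other, `CC[C:5]#[C:9]C(=O)OC`, has its triple bond between C5 and C9 and carries no formal charge. The right side holds one molecule, `CC[c:5]1[c:4](C=O)[n:1][s:6][c:9]1C(=O)OC`, with a five-membered ring of three carbon atoms, one nitrogen atom and one sulfur atom, and it carries no formal charge. Two bonds are new on this side: C4-C5 forms between the carbon bearing the formyl group and the carbon bearing the ethyl group, and S6-C9 forms between the sulfur and the carbon bearing the ester group. Neither triple bond is left on the right side, where C4 and N1 are ring neighbours, as are C5 and C9. No connection between atoms is broken as drawn. All energies are electronic energies in the gas phase; both levels are run on one set of geometries, from B3LYP-D3(BJ)/def2-SVP; reaction energies are differences between the separate, relaxed molecules of the two sides. For this step the calculation gives a reaction energy of -79.9 kcal/mol at B3LYP/def2-SVP and of -89.9 kcal/mol at B3LYP-D3(BJ)/def2-SVP; that is a shift of -10.0 kcal/mol. In this class, with 396 steps counted, the same change of level shifts the reaction energy by -8.8 kcal/mol in the median, by -10.6 kcal/mol to -7.0 kcal/mol in eight of ten; this step is among those counted and lies inside that span. For a further step in this class, its reaction energy at B3LYP/def2-SVP less 8.8 kcal/mol stands for the one at B3LYP-D3(BJ)/def2-SVP, give or take 1.8 kcal/mol, as far as that span reaches from the median; what the margin covers is the shift's spread among the counted steps, not the error of either level. Applied to this step, the rule turns -79.9 kcal/mol into -88.7 kcal/mol (less 8.8 kcal/mol); the calculation at B3LYP-D3(BJ)/def2-SVP has -89.9 kcal/mol, a gap of 1.2 kcal/mol, inside the margin.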